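Let us begin with what is on the board. The first molecule, the diene `CS/[CH:2]=[CH:9]/[CH:3]=[CH2:4]`, is a chain of four carbons, C2, C9, C3 and C4. A methylthio group sits on the end carbon C2, and the other end, C4, is a bare methylene end. The second molecule, the dienophile `C[C:5](C=O)=[CH2:1]`, has a methyl group and a formyl group, both on C5, and its other alkene carbon, C1, is a bare methylene end.

Now the fork. Two bonds form, and there are two ways to pair the ends. In the ortho pairing C4-C1 forms and C2-C5 forms, which puts the sulfur-bearing carbon right next to the carbon with the methyl and formyl groups. We write the exo ortho case out in full: `CS/[CH:2]=[CH:9]/[CH:3]=[CH2:4].C[C:5](C=O)=[CH2:1]>>CS[C@@H:2]1[CH:9]=[CH:3][CH2:4][CH2:1][C@@:5]1(C)C=O`. In the meta pairing C4-C5 forms and C2-C1 forms, and C1 stands between C2 and C5 in the new ring. The endo meta case, written the same way, is `CS/[CH:2]=[CH:9]/[CH:3]=[CH2:4].C[C:5](C=O)=[CH2:1]>>CS[C@H:2]1[CH:9]=[CH:3][CH2:4][C@@:5](C)(C=O)[CH2:1]1`. Either pairing closes a ring of six atoms. In the same step C3-C9 rises to a double bond, while C4-C3, C9-C2 and the old alkene bond C1-C5 each drops to a single bond. Each pairing then comes in two shapes. On an endo path the formyl group points towards the diene's two inner carbons, and on an exo path away from them. That gives four paths with four names: exo ortho, endo meta, exo meta and endo ortho.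

What would one guess from the drawings alone? The forecaster reasoned that the lone pairs of the methylthio group would make C4 the most nucleophilic carbon of the diene. It reasoned that the formyl group would make C1 the most electrophilic carbon of the dienophile. The forecaster thought that the meta paths would lose this match and that both meta barriers would lie well above both ortho barriers. It judged that exo would edge out endo in both pairings. The forecaster expected that the barriers would rise from exo ortho through endo ortho and exo meta to endo meta.

Energies are given in electronic energy at ωB97M-V/def2-TZVP//B3LYP-D3(BJ)/def2-SVP in the gas phase and a barrier is counted from the separated molecules, unless something else is named. Concerning the four barriers, the blind forecast that the barriers would rise in the order the exo ortho path, the endo ortho path, the exo meta path and the endo meta path does not hold: in rising order of the barrier in electronic energy above the separated molecules at ωB97M-V/def2-TZVP//B3LYP-D3(BJ)/def2-SVP in the gas phase: the endo ortho path, 15.4 kcal/mol; the exo ortho path, 16.7 kcal/mol; the endo meta path, 19.9 kcal/mol, and the exo meta path, 20.4 kcal/mol, about the same.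

Let us put the two ortho shapes next to each other: the barrier in electronic energy above the separated molecules at ωB97M-V/def2-TZVP//B3LYP-D3(BJ)/def2-SVP in the gas phase of the endo ortho path lies 1.3 kcal/mol below that of the exo ortho path. With that pair in view, the endo ortho path is favoured over the exo ortho path, of the paths computed. Across all four paths we have a range of 5.0 kcal/mol between the lowest and the highest value of the barrier in electronic energy above the separated molecules at ωB97M-V/def2-TZVP//B3LYP-D3(BJ)/def2-SVP in the gas phase in the series.

Next we go to the transition states. On all four paths the reacting atoms form a ring of six atoms, and the carbonyl group on C5 is s-cis. Before we follow the forming bonds, by bond order is meant the Wiberg bond order in the IAO basis, at B3LYP-D3(BJ)/def2-SVP.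

We start with the exo ortho path. C4-C1 has made 49% of its change in bond order at the transition state of the exo ortho path, and C2-C5 has made 14% of its change in bond order. On average the two forming bonds stand at 31% of their change in bond order. Put as a plain statement of position, at the transition state of the exo ortho path, C4-C1 is further along than C2-C5.

The endo ortho path makes the same two bonds. C4-C1 has made 48% of its change in bond order at the transition state of the endo ortho path, and C2-C5 has made 14% of its change in bond order. On average the two forming bonds stand at 31% of their change in bond order. For this shape too, C4-C1 is further along than C2-C5 at the transition state of the endo ortho path.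

Now the meta pair, with its own two new bonds. C4-C5 has made 28% of its change in bond order at the transition state of the exo meta path, and C2-C1 has made 45% of its change in bond order. On average the two forming bonds stand at 36% of their change in bond order. Looking at that pair of bonds, at the transition state of the exo meta path, C4-C5 is less advanced than C2-C1.

On the endo shape of this pairing the figures read alike in form. C4-C5 has made 27% of its change in bond order at the transition state of the endo meta path, and C2-C1 has made 45% of its change in bond order. On average the two forming bonds stand at 36% of their change in bond order. Once again, C2-C1 is further along than C4-C5 at the transition state of the endo meta path.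

How evenly do the two new bonds grow on each path? In rising order of the synchronicity at the transition state: the exo ortho path, 0.45, and the endo ortho path, 0.46, about the same; the endo meta path, 0.76, and the exo meta path, 0.77, about the same.

And where along the path do these saddle points stand? The transition state is early in all four paths.

What about the closed rings themselves? The first of the products comes with a reaction energy of -40.7 kcal/mol in electronic energy between the separate, relaxed molecules of the two sides at ωB97M-V/def2-TZVP//B3LYP-D3(BJ)/def2-SVP in the gas phase on the exo ortho path. Its partner in the ortho pairing comes with a reaction energy of -41.1 kcal/mol in electronic energy between the separate, relaxed molecules of the two sides at ωB97M-V/def2-TZVP//B3LYP-D3(BJ)/def2-SVP in the gas phase on the endo ortho path. On the meta side we have a reaction energy of -41.8 kcal/mol in electronic energy between the separate, relaxed molecules of the two sides at ωB97M-V/def2-TZVP//B3LYP-D3(BJ)/def2-SVP in the gas phase on the exo meta path. Beside that stands a reaction energy of -41.2 kcal/mol in electronic energy between the separate, relaxed molecules of the two sides at ωB97M-V/def2-TZVP//B3LYP-D3(BJ)/def2-SVP in the gas phase on the endo meta path.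

Finally, let us look at the barriers at the level used for the geometries. The calculation has a barrier on the exo ortho path of 7.7 kcal/mol in electronic energy above the separated molecules at B3LYP-D3(BJ)/def2-SVP in the gas phase. Next to it we write a barrier on the endo ortho path of 6.9 kcal/mol in electronic energy above the separated molecules at B3LYP-D3(BJ)/def2-SVP in the gas phase. Then comes a barrier on the exo meta path of 13.7 kcal/mol in electronic energy above the separated molecules at B3LYP-D3(BJ)/def2-SVP in the gas phase. The board closes with a barrier on the endo meta path of 13.3 kcal/mol in electronic energy above the separated molecules at B3LYP-D3(BJ)/def2-SVP in the gas phase.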